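Notes to self. Bonds to track in `CC(C)[C:6](=[O:1])[C@@:7]([O-:5])([OH:9])[CH:3]1CCCC1>>CC(C)[C@@:6]([O-:1])([C:7](=[O:5])[OH:9])[CH:3]1CCCC1`: C3-C6 forms and C7-C3 breaks. The step drawn here, read from left to right, is a 1,2-shift of a carbon group in the hydroxide adduct of an aliphatic 1,2-diketone, the migration step of the benzilic acid rearrangement.

Reading the left side: C7 carries O5 with the negative charge, the hydroxyl oxygen O9, the ketone carbon C6, and C3. C3 is the ring carbon of a cyclopentyl group and has one hydrogen. C6 holds the carbonyl oxygen O1 and an isopropyl group. So the cyclopentyl group moves, attached through C3, from C7 to C6. On the right side the negative charge stands on O1, and C7 has become a carboxylic acid carbon. So O5-C7 rises to a double bond and C6-O1 drops to a single bond.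

Questions to work through: how long are the two carbon-carbon contacts at the transition state? Which of them moves sooner? Where does the saddle point lie between the two ends? What happens to the charge on the carbons involved? How high is the climb, and where does the step end?

Geometry comes first. The optimised transition state has C3-C6 at 2.30 Å and C7-C3 at 2.21 Å at the transition state. For scale, the ends of the path have C7-C3 at 1.56 Å at the reactant end of the path and C3-C6 at 1.59 Å at the product end of the path.

By bond order is meant the Wiberg bond order in the IAO basis, by charge the IAO charge, at B3LYP-D3(BJ)/ma-def2-SVP (with p functions on hydrogen). The two carbon-carbon contacts show a C3-C6 bond order of 0.28 at the transition state and a C7-C3 bond order of 0.33. C3-C6 stands at 30% of its change in bond order, and C7-C3 stands at 66% of its change in bond order. On the question of sequence, along the path C7-C3 changes before C3-C6. The two carbon-oxygen bonds that change in the drawing have an O5-C7 bond order of 1.46 at the transition state and a C6-O1 bond order of 1.49. On average the two forming and breaking bonds stand at 48% of their change in bond order, and this is a central transition state. Along the way, the path has a single stage.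

Now the charges, each atom beside its own starting value. The moving carbon C3 has a charge of -0.13 e on C3 at the reactant end of the path and a charge of -0.21 e on C3 at the transition state. The receiving carbon C6 has a charge of 0.36 e on C6 at the reactant end of the path and a charge of 0.28 e on C6 at the transition state.

Last come the energies. Energies are given in electronic energy at ωB97M-V/def2-TZVP//B3LYP-D3(BJ)/ma-def2-SVP (with p functions on hydrogen) in a conductor-like polarizable continuum model of water and a barrier is counted from the minimum at the reactant end of the path, unless something else is named; the geometries were optimised in that medium too. Getting over this saddle point takes a 22.4 kcal/mol barrier at ωB97M-V/def2-TZVP//B3LYP-D3(BJ)/ma-def2-SVP (with p functions on hydrogen) in a conductor-like polarizable continuum model of water, in electronic energy, above the minimum at the reactant end of the path. The step closes with a -4.6 kcal/mol reaction energy at ωB97M-V/def2-TZVP//B3LYP-D3(BJ)/ma-def2-SVP (with p functions on hydrogen) in a conductor-like polarizable continuum model of water, in electronic energy, between the minima at the two ends of the path.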